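Consider the step `[CH2:8]=[S+:4][O-:3].C[C:9]#[C:5]C=O>>C[C:9]1=[C:5](C=O)[CH2:8][S:4][O:3]1`. In the alkyne `C[C:9]#[C:5]C=O`, C5 carries the aldehyde group and C9 carries a methyl group. In the sulfine `[CH2:8]=[S+:4][O-:3]`, C8 is a methylene end, S4 bears the formal positive charge and O3 the formal negative one. As drawn, from left to right, this step is a 1,3-dipolar cycloaddition of a sulfine (a thiocarbonyl oxide) to an alkyne. Two bonds must form, C8-C5 and O3-C9. C8-S4 drops to a single bond, and C5-C9, triple in the alkyne, is drawn double in the product. The product `CC1=C(C=O)CSO1` holds a ring of five atoms, with sulfur bonded to oxygen.

The forecaster reasoned that the aldehyde group would polarize the alkyne and lower its empty orbital. It reasoned that the sulfine would be a well-matched partner for such an alkyne. The forecaster expected the geometry of approach to be easily reached because the dipole was small and the alkyne linear. It expected the methyl group to be tolerated. The forecaster expected some extra cost from bending the sulfine and from engaging its oxygen end. For the energy of the step, the forecaster expected a strong release as the alkyne's pi bond and the sulfine's polarized pi system gave way to two new bonds in a conjugated ring. The forecaster thought a weak sulfur-oxygen single bond in the product should temper that release.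

To put a figure on the climb, barriers are counted from the separated molecules; unless something else is named they are given in electronic energy, in the gas phase, at ωB97M-V/def2-TZVP//B3LYP-D3(BJ)/def2-SVP. The calculation gives a 17.8 kcal/mol barrier in electronic energy above the separated molecules at ωB97M-V/def2-TZVP//B3LYP-D3(BJ)/def2-SVP in the gas phase. The blind forecast of 15.0 kcal/mol for the barrier in electronic energy above the separated molecules at ωB97M-V/def2-TZVP//B3LYP-D3(BJ)/def2-SVP in the gas phase came out 2.8 kcal/mol too low.

The complex of the two partners offers a second starting point, and the same saddle point then stands at a 24.2 kcal/mol barrier in electronic energy above the complex of the two partners at ωB97M-V/def2-TZVP//B3LYP-D3(BJ)/def2-SVP in the gas phase. The same comparison can be made at the level of the geometries. Counted from the complex of the two partners the barrier in electronic energy at B3LYP-D3(BJ)/def2-SVP in the gas phase is 9.3 kcal/mol higher than counted from the separated molecules. Keep basis-set superposition in mind: with a double-zeta basis, partners that sit close use each other's basis functions, so the complex and the saddle point both come out a few kcal/mol too low relative to the separated molecules.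

The method is the next thing to vary, with the structures left untouched. Side by side, with the saddle point and the minima on both sides kept as optimised at B3LYP-D3(BJ)/def2-SVP, the barrier in electronic energy above the separated molecules in the gas phase comes to 7.2 kcal/mol at B3LYP-D3(BJ)/def2-SVP, 10.4 kcal/mol at M06-2X/6-31G(d), 13.5 kcal/mol at PBE0-D3(BJ)/def2-TZVP, 14.5 kcal/mol at ωB97X-D/6-311+G(d,p) and 17.8 kcal/mol at ωB97M-V/def2-TZVP. Set against B3LYP-D3(BJ)/def2-SVP, M06-2X/6-31G(d)//B3LYP-D3(BJ)/def2-SVP raises the barrier, counted from the separated molecules, by 3.1 kcal/mol, both in electronic energy in the gas phase. In the same comparison, set against B3LYP-D3(BJ)/def2-SVP, PBE0-D3(BJ)/def2-TZVP//B3LYP-D3(BJ)/def2-SVP raises the barrier, counted from the separated molecules, by 6.2 kcal/mol, both in electronic energy in the gas phase. Likewise, set against B3LYP-D3(BJ)/def2-SVP, ωB97X-D/6-311+G(d,p)//B3LYP-D3(BJ)/def2-SVP raises the barrier, counted from the separated molecules, by 7.3 kcal/mol, both in electronic energy in the gas phase.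

Last comes the medium. Going from the gas phase to a conductor-like polarizable continuum model of acetonitrile at B3LYP-D3(BJ)/def2-SVP, in electronic energy, raises the barrier, counted from the separated molecules, by 4.1 kcal/mol, and going from the gas phase to the SMD (solvation model based on density) continuum model of acetonitrile at B3LYP-D3(BJ)/def2-SVP, in electronic energy, raises the barrier, counted from the separated molecules, by 3.3 kcal/mol. Next, going from the gas phase to a conductor-like polarizable continuum model of toluene at B3LYP-D3(BJ)/def2-SVP, in electronic energy, raises the barrier, counted from the separated molecules, by 2.2 kcal/mol, and going from the gas phase to the SMD (solvation model based on density) continuum model of toluene at B3LYP-D3(BJ)/def2-SVP, in electronic energy, raises the barrier, counted from the separated molecules, by 1.8 kcal/mol.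

The step leads on to the ring. The path ends with a reaction energy of -54.5 kcal/mol in electronic energy between the minima at the two ends of the path at ωB97M-V/def2-TZVP//B3LYP-D3(BJ)/def2-SVP in the gas phase. The same path carries a reaction energy of -64.8 kcal/mol in electronic energy between the minima at the two ends of the path at B3LYP-D3(BJ)/def2-SVP in the gas phase. The calculation also yields a reaction energy of -60.9 kcal/mol in electronic energy between the separate, relaxed molecules of the two sides at ωB97M-V/def2-TZVP//B3LYP-D3(BJ)/def2-SVP in the gas phase. The blind forecast of -48.0 kcal/mol for the reaction energy in electronic energy between the separate, relaxed molecules of the two sides at ωB97M-V/def2-TZVP//B3LYP-D3(BJ)/def2-SVP in the gas phase came out 12.9 kcal/mol too high.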